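What has to happen for `CCOC(=O)[c:10]1[cH:6][cH:8][c:4]([O:12][CH2:9][CH:5]=[CH2:7])[cH:1][cH:11]1>>CCOC(=O)[C:10]1=[CH:6][C@@H:8]([CH2:7][CH:5]=[CH2:9])[C:4](=[O:12])[CH:1]=[CH:11]1` to go, and how high is its barrier?

Take the two bonds that have to be made and broken: C8-C7 forms and O12-C9 breaks. Nothing else on the drawing is made or broken outright, and the remaining changes are changes of bond order. Now read the reactant. It is a six-membered carbon ring with an ethyl ester group on C10 and, opposite it, the ether oxygen O12 on C4. From O12 a three-carbon chain runs out: C9 is a methylene carbon, and C5 and C7 carry the double bond, with C7 as the methylene end. C8 is a ring carbon bearing hydrogen, right beside C4.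

So the methylene end of the chain reaches the ring at C8, and the chain gives up its link to oxygen at its other end. Count round from C4: O12, C9, C5, C7, C8, and back to C4. At the saddle point these six atoms form a ring, a chair. Go round it bond by bond. C5-C7 drops to a single bond and C9-C5 rises to a double bond. C4-O12 rises to a double bond, and C8-C4 drops to a single bond. Outside that ring, C8-C6 drops to a single bond, and C6-C10 and C11-C1 each rise to a double bond. The product is a cyclohexadienone with its ketone at C4. C8 bears a hydrogen and the chain, now attached through C7 and ending in a methylene group at C9.

Energies are electronic, at B3LYP-D3(BJ)/def2-SVP; the barrier is counted from the minimum at the reactant end of the path; each number in a solvent rests on single points at the gas-phase geometries and is set against the gas phase; 0.5 kcal/mol or less counts as about the same. For this step the calculation finds a barrier of 34.6 kcal/mol in the gas phase. For acetonitrile, the conductor-like model lowers the barrier by 1.7 kcal/mol; SMD lowers it by 1.3 kcal/mol. For toluene, the conductor-like model lowers the barrier by 0.9 kcal/mol; SMD lowers it by 0.6 kcal/mol. In the conductor-like model the barrier comes out 0.8 kcal/mol lower in acetonitrile than in toluene. By charge is meant the IAO charge. The labelled atoms are C1, C4, C6, C8, C10 and C11 of the carbon ring, the oxygen O12, and C9, C5 and C7 of the chain; at them C8-C7 forms, O12-C9 breaks, C4-O12, C9-C5, C6-C10 and C11-C1 each rise to a double bond, and C8-C4, C5-C7 and C8-C6 each drop to a single bond. Signs aside, the labelled atoms bear 0.20 e more charge at the transition state than at the reactant end of the path. Of every 100 steps computed alike whose labelled atoms bear over 0.10 e more charge, signs aside, at the transition state, acetonitrile in the conductor-like model lowers the barrier in 64, leaves it about the same in 20 and raises it in 16: this step is one of the 64 with the lower barrier; in SMD acetonitrile lowers this step's barrier.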